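On seeing the two structures, the forecaster thought of a cycloaddition in which both new bonds would close through one cyclic arrangement of the reacting atoms. The drawn molecules are `N#C[C:6]#[N+:2][O-:5]` and `CC(=O)O[CH:1]=[C:4](C)C`, and the product is `CC(=O)O[C@H:1]1[C:6](C#N)=[N:2][O:5][C:4]1(C)C`, a five-membered ring. In the labelled drawing C6 bears the cyano group, C1 bears the acetoxy group and C4 bears two methyl groups. C6-C1 forms and O5-C4 forms. For what comes below, partner A is `N#C[C:6]#[N+:2][O-:5]`, which bears N2, O5 and C6, and partner B is `CC(=O)O[CH:1]=[C:4](C)C`, which bears C1 and C4.

How high would the barrier be? The forecaster reasoned that the cyano group should make the three-atom component strongly electrophilic. It thought that the acetoxy oxygen would push electron density toward C4, so that the orientation drawn in the product would carry some electronic mismatch. The forecaster also expected the carbon with the two methyl groups to be an awkward place for a new bond. The barrier should therefore stand somewhat above that of an unencumbered case, the forecaster argued, yet it should stay within easy reach because both components were thought to be reactive.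

What would the saddle point look like? The forecaster expected the carbon-carbon contact at the acetoxy-bearing end to be the tighter of the two, and it expected the carbon-oxygen contact at the dimethyl carbon to be the longer one. The forecaster reasoned that a strong release of energy should leave bond formation only partly developed. Its guess for the position of the transition state was central.

Now to the calculation, beginning with the geometry. In the optimised saddle point the reacting atoms form a ring of five atoms, and the structure has a single imaginary frequency of 411i cm-1. The carbon-carbon contact comes out as C6-C1 measuring 2.24 Å at the transition state. The forecast of 2.20 Å for C6-C1 is 0.04 Å shorter than the calculated value and counts as a hit.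

The second contact joins the oxygen to the carbon with the two methyl groups. The computed structure has O5-C4 measuring 2.40 Å. On this distance, the forecast of 2.38 Å for O5-C4 is 0.02 Å shorter than the calculated value and counts as a hit.

How far have the bonds come at that point? A word on the measures is needed: the bond orders are of Wiberg's kind, in the IAO basis and the charges are IAO charges, at B3LYP-D3(BJ)/def2-SVP. By these measures C6-C1 stands at 28% of its change in bond order at the transition state, and O5-C4 stands at 20% of its change in bond order. Put as one figure, on average the two forming bonds stand at 24% of their change in bond order. As to where the saddle point lies along the path, the blind forecast that the transition state would be central does not hold: the saddle point is early.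

What does each molecule pay to reach this shape? The convention comes before any energy: energies are given in electronic energy at ωB97M-V/def2-TZVP//B3LYP-D3(BJ)/def2-SVP in the gas phase, unless something else is named, and a barrier is counted from the separated molecules. In the split of the barrier into parts, the 21.2 kcal/mol of electronic energy to distort partner A, the 6.0 kcal/mol of electronic energy to distort partner B and the electronic interaction energy of -17.0 kcal/mol between them add up to the barrier of 10.2 kcal/mol in electronic energy above the separated molecules at B3LYP-D3(BJ)/def2-SVP in the gas phase.

What does the surrounding medium do? In the calculation, going from the gas phase to the SMD (solvation model based on density) continuum model of acetonitrile at B3LYP-D3(BJ)/def2-SVP, in electronic energy, moves the barrier, counted from the separated molecules, by 0.0 kcal/mol, which counts as about the same.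

Where does the path end? The ring closure comes with a -55.0 kcal/mol reaction energy in electronic energy between the separate, relaxed molecules of the two sides at ωB97M-V/def2-TZVP//B3LYP-D3(BJ)/def2-SVP in the gas phase.

That leaves the height of the barrier itself. The reference calculation gives a barrier in electronic energy above the separated molecules at ωB97M-V/def2-TZVP//B3LYP-D3(BJ)/def2-SVP in the gas phase that comes to 14.1 kcal/mol. The blind forecast of 12.0 kcal/mol for the barrier in electronic energy above the separated molecules at ωB97M-V/def2-TZVP//B3LYP-D3(BJ)/def2-SVP in the gas phase lies 2.1 kcal/mol under the calculated value.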